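In `O=[C:3]1[CH:6]=[C:8](c2ccccc2)[C@H:9]1C(F)F>>O=[C:3]=[CH:6]/[C:8](c1ccccc1)=[CH:9]/C(F)F`, a phenyl group sits on C8 and a difluoromethyl group on C9, and C3 carries the carbonyl oxygen. As drawn, from left to right, this step is an electrocyclic ring opening of a cyclobutenone to a vinylketene. The reactant is a four-membered ring of C3, C6, C8 and C9, with a double bond between C6 and C8 and with C9 as the stereocentre of the drawing. The product is an open chain of the same four carbons, running from the ketene unit at C3 and C6 to the alkene unit at C8 and C9. C3-C9 breaks, and no bond forms between a new pair of atoms. C3-C6 rises to a double bond, which gives C3 two double bonds, one to oxygen and one to C6. C6-C8 drops to a single bond, and C8-C9 rises to a double bond. C9 is a stereocentre only on the reactant side; on the product side it is an alkene carbon bearing one hydrogen. The new double bond is drawn with a defined configuration: the difluoromethyl group stands trans to C6 and cis to the phenyl group. The two reaction energies told here are taken between the reactant and the product, each at its lowest located minimum, as the product side's energy less the reactant side's; everything here is at B3LYP-D3(BJ)/def2-SVP in the gas phase, the geometries and harmonic frequencies too; in this class one molecule becomes another. A correction of -1.2 kcal/mol leads from this step's reaction energy of 1.9 kcal/mol in electronic energy to 0.7 kcal/mol with zero-point energy. Every vibration keeps some energy even at absolute zero, its zero-point energy; no molecule is gained or lost here, so the correction reflects stiffer or softer vibrations, not more or fewer of them. Whatever the class, over 14,077 computed steps in which one molecule becomes another, the largest with 26 non-hydrogen atoms, the median of the corrections is 0.0 kcal/mol and four in five fall between -0.9 kcal/mol and +1.8 kcal/mol; for a step whose class is not counted, that gives: the electronic reaction energy as it stands, margin 1.8 kcal/mol. The 919 steps counted for this class have their median correction at -1.0 kcal/mol, and four in five of the corrections lie between -1.3 kcal/mol and -0.6 kcal/mol; the step told here stands inside that range. On a further step of the class the estimate of the reaction energy with zero-point energy is its electronic reaction energy less 1.0 kcal/mol, give or take 0.4 kcal/mol (how far that range reaches from its median); the two margins come from how far the corrections scatter; the error of the level itself is in neither. Worked on this step, the rule by the count of molecules keeps 1.9 kcal/mol; computed: 0.7 kcal/mol; 1.2 kcal/mol apart, inside the count's margin of 1.8 kcal/mol. The class's rule, worked likewise: 1.9 kcal/mol less 1.0 kcal/mol gives 0.9 kcal/mol, 0.2 kcal/mol from the computed 0.7 kcal/mol, inside the class's margin of 0.4 kcal/mol; here the class's rule comes nearer.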